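The bonds to make and break come straight from the named atoms of the drawing: `COC(=O)[CH:1]=[C:8](C)C.C[C:6](=[O:7])[O:2][OH:3]>>COC(=O)[C@@H:1]1[C:8](C)(C)[O:3]1.C[C:6]([OH:7])=[O:2]`. As drawn, from left to right, this step is an epoxidation of an alkene by a peracid (the Prilezhaev reaction). Three bonds are new on the product side: C1-O3, C8-O3 and H3-O7. Two are gone: O3-H3 and O3-O2. On the left stand `COC(=O)[CH:1]=[C:8](C)C`, a methyl ester with a carbon-carbon double bond between C1 and C8, and the peracid `C[C:6](=[O:7])[O:2][OH:3]`, peracetic acid, whose chain runs from C6 through O2 to O3 and on to H3, with O7 as the carbonyl oxygen on C6. C1 carries one hydrogen and the ester group; C8 carries two methyl groups and no hydrogen. O3 leaves O2 and ends up bonded to both C1 and C8, and C1-C8 drops to a single bond. On the right, the ester product `COC(=O)[C@H:1]1[O:3][C:8]1(C)C` is an epoxide, a three-membered ring of two carbons and one oxygen. H3 passes from O3 to O7. The other product, `C[C:6](=[O:2])[OH:7]`, is acetic acid: C6-O7 drops to a single bond, with O7 as the hydroxyl oxygen, and O2-C6 rises to a double bond. By reaction energy is meant the difference between the separate, relaxed molecules of the two sides; the two levels differ in how the energy is computed, not in the structures: the geometries are those of B3LYP-D3(BJ)/def2-SVP; the comparison is of electronic energies in the gas phase. This step's reaction energy is -45.9 kcal/mol at B3LYP-D3(BJ)/def2-SVP and -48.9 kcal/mol at ωB97M-V/def2-TZVP, a shift of -3.0 kcal/mol. Among the 503 steps counted for this class, the median shift is -2.0 kcal/mol and eight of ten fall between -2.8 kcal/mol and -1.4 kcal/mol; among those counted, this step lies under that span. With a further step of this class in hand, take 2.0 kcal/mol off its reaction energy at B3LYP-D3(BJ)/def2-SVP to estimate the one at ωB97M-V/def2-TZVP, with a margin of 0.8 kcal/mol, that span's farthest reach from its median; that margin is on the change of level alone. Applied to this step, the rule turns -45.9 kcal/mol into -47.9 kcal/mol (less 2.0 kcal/mol); the calculation at ωB97M-V/def2-TZVP has -48.9 kcal/mol, 1.0 kcal/mol away, outside the margin.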